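`[CH:1]#[N+:5][S-:6].FC(F)(F)Oc1ccc([C:9]#[N:3])cc1`

What does putting a methyl group on C1 in place of hydrogen do to this ring closure?

Let us begin with what stays the same in both reactions. One partner is the identical molecule, `[N:3]#[C:9]c1ccc(OC(F)(F)F)cc1`, and its cyano group offers C9 and N3. The other partner has the chain C1, N5, S6 in both members. For the hydrogen member, the whole reaction is drawn as `[CH:1]#[N+:5][S-:6].FC(F)(F)Oc1ccc([C:9]#[N:3])cc1>>FC(F)(F)Oc1ccc(-[c:9]2[s:6][n:5][cH:1][n:3]2)cc1`. In both reactions the new bonds are C1-N3 and S6-C9, and the ring of the product runs C9, S6, N5, C1, N3.

Now look at what differs. The hydrogen member starts from `[CH:1]#[N+:5][S-:6]` and the methyl member from `C[C:1]#[N+:5][S-:6]`. The varied group sits directly on C1, a reacting atom, and C1-N3 forms right there. That leaves some questions open. How high is each barrier? What happens at C1-N3, on the carbon that carries the group? What happens at S6-C9, at the other end of the chain?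

Take the barriers now, with one note on the energies: what follows is electronic energy at ωB97M-V/def2-TZVP on geometries from B3LYP-D3(BJ)/def2-SVP in the gas phase wherever nothing else is named, with each barrier counted from the separated molecules. Going through the swap in the calculation, from the hydrogen member to the methyl member the barrier in electronic energy above the separated molecules at ωB97M-V/def2-TZVP//B3LYP-D3(BJ)/def2-SVP in the gas phase goes down by 1.6 kcal/mol, from 8.5 kcal/mol to 6.9 kcal/mol.

Next, look at each transition state, starting at the carbon that carries the group. The optimised structures have C1-N3 at 2.04 Å at the transition state of the hydrogen member and C1-N3 at 2.07 Å at the transition state of the methyl member. Then move to the sulfur end, where S6-C9 at the transition state of the hydrogen member, 2.78 Å, is longer than that bond at the transition state of the methyl member, 2.65 Å.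

How far has each bond come? For that question, the bond orders are of Wiberg's kind, in the IAO basis, at B3LYP-D3(BJ)/def2-SVP. Setting the members side by side, the two members are about the same in the share of its change in bond order that C1-N3 has made and the share of its change in bond order that S6-C9 has made, all at the transition state. Within the methyl member, at the transition state of the methyl member, C1-N3 and S6-C9 are about equally far along. As for the place on the path, the transition state is early in both members.

Where does the step end? The products are `FC(F)(F)Oc1ccc(-c2ncns2)cc1` and `Cc1nsc(-c2ccc(OC(F)(F)F)cc2)n1`. Computed for both, the reaction energy in electronic energy between the separate, relaxed molecules of the two sides at ωB97M-V/def2-TZVP//B3LYP-D3(BJ)/def2-SVP in the gas phase for the methyl member, -57.7 kcal/mol, is higher than that for the hydrogen member, -60.6 kcal/mol.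

The calculation also has a second pair of barriers to set beside the earlier pair: the barrier in electronic energy above the separated molecules at B3LYP-D3(BJ)/def2-SVP in the gas phase for the hydrogen member, 4.5 kcal/mol, is higher than that for the methyl member, 3.3 kcal/mol.

Does the S6-C9 distance at the transition state go with the barrier in this pair?

In this pair the lower barrier in electronic energy above the separated molecules at ωB97M-V/def2-TZVP//B3LYP-D3(BJ)/def2-SVP in the gas phase goes with the shorter S6-C9 distance at the transition state.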